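In `CC(=O)OC[C@:5]1([Cl:8])[N:6]=[N:9]1>>CC(=O)OC[C:5][Cl:8].[N:6]#[N:9]`, the bonds that have to be broken are C5-N6 and C5-N9, and no bond forms between atoms that are apart on the reactant side. The step drawn here, read from left to right, is a loss of dinitrogen from a diazirine to a carbene. The left side is a single molecule, `CC(=O)OC[C:5]1([Cl:8])[N:6]=[N:9]1`: a three-membered ring made of C5, N6 and N9, with N6-N9 drawn as a double bond. C5 is the one carbon of the ring, and its substituents are the chlorine Cl8 and a methylene group that leads to the oxygen of an acetate ester. The right side holds two molecules. One is `CC(=O)OC[C:5][Cl:8]`, the carbene, in which C5 is parted from both nitrogens and carries no formal charge. The other is `[N:6]#[N:9]`, made of N6 and N9 alone, with N6-N9 drawn as a triple bond. Both reaction energies are taken between the separate, relaxed molecules of the two sides, the reactant side's energy being taken off the product side's; the level is B3LYP-D3(BJ)/def2-SVP in the gas phase, for geometries and harmonic frequencies too; throughout this class one molecule becomes two; free energies are for ideal gases at 298.15 K, each species at 1 atm. In electronic energy the reaction energy is 11.3 kcal/mol, in free energy -2.5 kcal/mol: this step's correction comes to -13.8 kcal/mol. One molecule ends as two, so vibration has turned into free motion: the entropy term alone comes to -10.9 kcal/mol; beside the entropy term stands -2.9 kcal/mol of zero-point energy and thermal enthalpy. For the 8,144 computed steps of whatever class in which one molecule becomes two, the largest with 24 non-hydrogen atoms, the corrections have their median at -15.1 kcal/mol; -17.1 kcal/mol to -13.3 kcal/mol holds four in five; a step of an unknown class can go by this: take 15.1 kcal/mol off its electronic reaction energy, give or take 2.0 kcal/mol. The margin is too narrow for some kinds of splitting, though, which take off about 18 kcal/mol. Narrowed to this class (107 counted steps) the median correction is -14.3 kcal/mol and four in five fall between -14.8 kcal/mol and -12.9 kcal/mol; the step told here stands inside that range. The reaction energy in free energy of a further step of this class is estimated by its electronic reaction energy less 14.3 kcal/mol, the margin being 1.4 kcal/mol, as far as that range reaches from the median; it is the correction's spread that the margin measures: how accurate the reaction energy is at this level is another matter. The coarser rule, worked on this step, gives -3.8 kcal/mol where the calculation has -2.5 kcal/mol: 1.3 kcal/mol apart, inside the coarser rule's margin of 2.0 kcal/mol. With the class known, 11.3 kcal/mol less 14.3 kcal/mol comes to -3.0 kcal/mol, which leaves 0.5 kcal/mol to the computed -2.5 kcal/mol, inside the class's margin of 1.4 kcal/mol; on this step the class's rule is the closer of the two. B3LYP-D3(BJ)/def2-SVP puts this step's electronic reaction energy too high: on the same geometries ωB97M-V/def2-TZVP gives +5.5 kcal/mol.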